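`C[C:9](C/[CH:4]=[CH:6]\C)=[C:1]=O`

Two bonds have to be made here: C9-C4 forms and C6-C1 forms. Nothing is broken outright. The starting material is `C[C:9](C/[CH:4]=[CH:6]\C)=[C:1]=O`, a chain that carries a carbon-carbon-oxygen cumulated unit at one end and an alkene at the other, with one methylene group between them. C9 bears a methyl group and is doubly bonded to C1, the carbon that holds the oxygen. C4 and C6 are the two alkene carbons, and C6 bears the other methyl group. In the product `C[C:9]12C[CH:4]1[CH:6](C)[C:1]2=O` each alkene carbon is joined to one carbon of the other unit. C9-C1 drops to a single bond, and C4-C6 drops to a single bond as well. The oxygen on C1 stays doubly bonded throughout and ends as a ring ketone. As drawn, the product has a three-membered ring fused to a four-membered ring. At the saddle point the reacting atoms C9, C4, C6 and C1 form a ring of four atoms.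

The saddle point and the minima on both sides of it were optimised at B3LYP-D3(BJ)/def2-SVP, and every other level named below is a single point on those structures. For somebody who wants to read such a result with care, three questions are open. How high is the climb from the open chain to this saddle point? What do the other levels make of the same climb? Where does the bicyclic ketone lie against the open chain?

A word on conventions before any energy: energies are given in electronic energy at B3LYP-D3(BJ)/def2-SVP in the gas phase, unless something else is named, and a barrier is counted from the minimum at the reactant end of the path. For the ring closure, the barrier in electronic energy above the minimum at the reactant end of the path in the gas phase, always with the saddle point and the minima on both sides as optimised at B3LYP-D3(BJ)/def2-SVP, comes to 27.4 kcal/mol at B3LYP-D3(BJ)/def2-SVP, 27.9 kcal/mol at B3LYP/def2-SVP, 30.9 kcal/mol at M06-2X/def2-TZVP and 29.8 kcal/mol at ωB97M-V/def2-TZVP.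

Next the two ends of the path. At the geometry's own level the calculation finds a reaction energy of 1.3 kcal/mol in electronic energy between the minima at the two ends of the path at B3LYP-D3(BJ)/def2-SVP in the gas phase. Leaving out the dispersion term yields a reaction energy of 1.2 kcal/mol in electronic energy between the minima at the two ends of the path at B3LYP/def2-SVP//B3LYP-D3(BJ)/def2-SVP in the gas phase. The next level in line returns a reaction energy of -1.0 kcal/mol in electronic energy between the minima at the two ends of the path at M06-2X/def2-TZVP//B3LYP-D3(BJ)/def2-SVP in the gas phase. The remaining one comes to a reaction energy of -1.8 kcal/mol in electronic energy between the minima at the two ends of the path at ωB97M-V/def2-TZVP//B3LYP-D3(BJ)/def2-SVP in the gas phase.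

Now the shifts of the barrier against the starting level, in the same order. At B3LYP-D3(BJ)/def2-SVP, in electronic energy, the D3(BJ) dispersion term moves the barrier, counted from the minimum at the reactant end of the path, by 0.5 kcal/mol, which counts as about the same. Going from B3LYP-D3(BJ)/def2-SVP to M06-2X/def2-TZVP//B3LYP-D3(BJ)/def2-SVP, in electronic energy in the gas phase, raises the barrier, counted from the minimum at the reactant end of the path, by 3.5 kcal/mol. Going from B3LYP-D3(BJ)/def2-SVP to ωB97M-V/def2-TZVP//B3LYP-D3(BJ)/def2-SVP, in electronic energy in the gas phase, raises the barrier, counted from the minimum at the reactant end of the path, by 2.4 kcal/mol.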